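`C[N+:2](=[CH2:1])[CH2-:3].C[C:6]#[C:9]Br`

What has to be made here, and what has to give way? Two bonds form: C1-C6 and C3-C9. The triple bond C6-C9 drops to a double bond, and the double bond C1-N2 drops to a single bond. That much can be read off the drawn structures. The first partner is `C[N+:2](=[CH2:1])[CH2-:3]`, a nitrogen atom with a methyl group and two methylene ends, C1 and C3; as drawn, the nitrogen atom carries a formal positive charge and C3 a formal negative one. The second partner is `C[C:6]#[C:9]Br`, an alkyne whose C6 bears a methyl group and whose C9 bears bromine. The product `C[N:2]1[CH2:1][C:6](C)=[C:9](Br)[CH2:3]1` is a ring of five atoms, in which C1 is joined to the methyl-bearing carbon and C3 to the bromine-bearing one. The whole change is `C[N+:2](=[CH2:1])[CH2-:3].C[C:6]#[C:9]Br>>C[N:2]1[CH2:1][C:6](C)=[C:9](Br)[CH2:3]1`.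

The drawing says which atoms end up bonded. It says nothing on how the way there looks, and a sceptic has to ask several things. How high is the barrier? Where on the path does the transition state lie? How far have the two new bonds come there? Does everything happen in one go, or is there a pause between two events?

Two conventions must be fixed before any number means anything. For the energies, barriers are counted from the complex of the two partners; unless something else is named they are given in electronic energy, in the gas phase, at B3LYP-D3(BJ)/def2-SVP. For the state of a bond, the bond orders are of Wiberg's kind, in the IAO basis.

Now walk the path from the reactant end. The thing to look at is the pair of gaps between the methylene ends and the alkyne carbons. In the calculation, 2% into the stretch of the path in which the bonds change, the electronic energy at B3LYP-D3(BJ)/def2-SVP in the gas phase stands at 2.5 kcal/mol above the complex of the two partners; C1-C6 is 2.91 Å long (bond order 0.05), C3-C9 is 2.87 Å long (0.06).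

Where does the top of the path stand? On the computed path, the transition state lies at 20% of the stretch of the path in which the bonds change. What do the two gaps look like at that place? There, 20% into the stretch of the path in which the bonds change, the electronic energy at B3LYP-D3(BJ)/def2-SVP in the gas phase stands at 3.5 kcal/mol above the complex of the two partners; C1-C6 is 2.70 Å long (bond order 0.13), C3-C9 is 2.59 Å long (0.15). Which of the two new bonds has come further at that point? According to the bond orders, C3-C9 and C1-C6 are about equally far along at the transition state. How is the place of the saddle point to be named? Judged by how far the bond changes have come, the transition state is early.

Next, the height itself. The optimised structures yield a barrier in electronic energy above the complex of the two partners at B3LYP-D3(BJ)/def2-SVP in the gas phase that comes to 3.5 kcal/mol. One functional is one opinion, and a second is at hand: single points on the same geometries lead to a barrier in electronic energy above the complex of the two partners at ωB97M-V/def2-TZVP//B3LYP-D3(BJ)/def2-SVP in the gas phase that comes to 4.2 kcal/mol.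

Beyond the top, the question is when each contact turns into a bond. For the bond at the methyl-bearing carbon, C1-C6 is half changed at 55% of the stretch of the path in which the bonds change; for the one at the bromine-bearing carbon, C3-C9 is half changed at 48% of that stretch. Is there a pause anywhere between? Along the path the bonds change in one stage.

One look remains, on the product side, again at the same two distances and at the energy that goes with them: 74% into the stretch of the path in which the bonds change, the electronic energy at B3LYP-D3(BJ)/def2-SVP in the gas phase stands at 38.1 kcal/mol below the complex of the two partners; C1-C6 is 2.03 Å long (bond order 0.71), C3-C9 is 1.75 Å long (0.86).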